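The groups at the reacting atoms come first, and the reaction as drawn shows them: `Fc1cccc(-c2ccccc2[C:1]2=[CH:5][C:10](=[O:2])[C:8](=[O:3])[O:9]2)c1>>Fc1cccc(-c2ccccc2[C:1]([CH:5]=[C:10]=[O:2])=[O:9])c1.[C-:8]#[O+:3]`. The step drawn here, read from left to right, is a loss of carbon monoxide from a furan-2,3-dione to an alpha-oxoketene.

The reactant has a ring of five atoms: C1, C5, C10, C8 and O9. C1 carries the ring's one substituent, a phenyl ring joined directly to it. The ortho carbon of that phenyl ring bears a second phenyl ring, and this one has a fluorine meta to the link between the two. C1 is double-bonded to C5 and singly bonded to the ring oxygen O9. C5 bears one hydrogen and is singly bonded to C10. C10 and C8 stand side by side in the ring, and each is a carbonyl carbon: C10 bears O2, and C8 bears O3. C8 is therefore bonded to three atoms, namely O3, O9 and C10. No bond of the two phenyl rings changes in this step.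

Two bonds break, O9-C8 and C8-C10, and both of them are bonds to C8. The ring opens and C8 leaves with O3 as its one partner. C8-O3 rises to a triple bond, drawn with a negative charge on C8 and a positive charge on O3. In the same step, O9-C1 rises to a double bond, C5-C1 drops to a single bond and C10-C5 rises to a double bond. The larger product is an open chain: C1 is now a ketone carbon that keeps its aryl group, and C5, with its hydrogen, links it to the ketene carbon C10, which holds O2.

Electronic energies in the gas phase, barriers from the reactant at its lowest located minimum; both levels on geometries from B3LYP-D3(BJ)/def2-SVP. At B3LYP-D3(BJ)/def2-SVP this step's barrier is 29.3 kcal/mol, at ωB97M-V/def2-TZVP 28.6 kcal/mol: a move by -0.7 kcal/mol. That move has a median of -0.5 kcal/mol in its class (219 steps computed alike) and runs from -2.4 kcal/mol to +0.3 kcal/mol in eight of ten: this step lies inside that span. A small median move, -0.5 kcal/mol: on a next step of this class computed alike allow for 1.9 kcal/mol around the barrier at B3LYP-D3(BJ)/def2-SVP with the median added: so near the sum came to the barrier at ωB97M-V/def2-TZVP in eight of ten or more of these steps. Tried on this step: 28.8 kcal/mol expected, 28.6 kcal/mol found at ωB97M-V/def2-TZVP: off by 0.2 kcal/mol, inside the allowance.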